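For the step `[H]/N=[C:4](/N[O:6][CH3:2])[N:9](C)N>>[H]/N=[C:4](/N[O-:6])[N+:9](C)(N)[CH3:2]`, which bonds are made and broken, how far and which way is its barrier corrected, and what margin belongs on a further step of its class?

The bond to be made is C2-N9, and the bond to be broken is C2-O6. The steps classed with this one are steps that start from one molecule, taken from two public data sets and computed anew; they share one pattern of bonds with it: a carbon-nitrogen bond forms and a carbon-oxygen bond breaks. In the steps of one class the same bonds change and the same ones share an atom; the members have at most 10 non-hydrogen atoms.

The reactant is an open-chain, uncharged molecule built round C4, a carbon that carries three nitrogens and no hydrogen. One of these is an imine nitrogen, joined to C4 by a double bond and bearing one hydrogen. The second bears one hydrogen and is singly bonded to O6. The third is N9. C2 is a methyl carbon with three hydrogens, and O6 is its only neighbour other than hydrogen. O6 has two bonds, one to C2 and one to the nitrogen that links it to C4. N9 is an amine nitrogen with three substituents: C4, a methyl group and an amino group. Two atoms stand between O6 and N9 along the chain: that nitrogen and C4. Both ends of the change lie in the one molecule, and C2 is the atom that changes partners. The product is new in its C2-N9 bond: N9 now bears two methyl groups, an amino group and C4, and carries a formal positive charge, while O6, bonded to its nitrogen alone, carries a formal negative charge.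

In this class one molecule passes through the saddle point; level, geometries and harmonic frequencies: B3LYP-D3(BJ)/def2-SVP; an ideal gas, 298.15 K, 1 atm; barriers count from the minimum at the reactant end of the path. Three terms lead from the electronic barrier to the free energy of activation: zero-point energy, thermal enthalpy, and minus the temperature times the entropy, each as a change. The electronic barrier of this step, 69.0 kcal/mol, becomes 68.0 kcal/mol in free energy: the correction amounts to -1.0 kcal/mol. In the 111 steps counted for this class the median correction is -1.6 kcal/mol, four in five from -2.4 kcal/mol to -0.5 kcal/mol; this step's correction lies inside that range. An estimate for a further step of the class: its electronic barrier with 1.6 kcal/mol taken off, give or take 1.1 kcal/mol; at least four counted steps in five bear that out. The rule's answer for this step is 67.4 kcal/mol, the calculated barrier 68.0 kcal/mol; they part by 0.6 kcal/mol: inside the margin.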